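I start from the bonds in `CCO/[CH:5]=[CH:1]/[CH2:8][N:2]=[N+:7]=[N-:3]>>CCO[C@H:5]([CH:1]=[CH2:8])[N:3]=[N+:7]=[N-:2]`: N3-C5 has to form and N2-C8 has to break. C8-C1 rises to a double bond. C1-C5 drops to a single bond. I check the atoms one by one. On the left, C5 carries the ethoxy group, and C8 carries the azide chain through N2. On the right, C5 carries the ethoxy group and also the azide chain, attached now through the other end nitrogen, N3. N7 stays in the middle of the chain. C1 stands between C5 and C8 on both sides.

The step drawn here, read from left to right, is a [3,3]-sigmatropic shift of an allylic azide (Winstein rearrangement).

So I have one saddle point and a list of questions. How high is it? From where do I count? What happens to the number when I keep the geometries and change the method? What does a continuum solvent do to it? Where does the step end up?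

I need an energy now, so I fix the convention.

The level is ωB97M-V/def2-TZVP//B3LYP-D3(BJ)/def2-SVP in the gas phase and the energies are given in electronic energy, unless something else is named; a barrier is counted from the reactant at its lowest located minimum.

The saddle point stands at a barrier of 25.2 kcal/mol in electronic energy above the reactant at its lowest located minimum at ωB97M-V/def2-TZVP//B3LYP-D3(BJ)/def2-SVP in the gas phase.

Next, the starting point. The path has an end of its own on the reactant side, and that minimum is a second zero. Counting from there, I get a barrier of 23.3 kcal/mol in electronic energy above the minimum at the reactant end of the path at ωB97M-V/def2-TZVP//B3LYP-D3(BJ)/def2-SVP in the gas phase.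

Now I hold the structures still and change only the method.

Keeping the structures of the saddle point and of the minima on both sides as B3LYP-D3(BJ)/def2-SVP gave them, the barrier in electronic energy above the reactant at its lowest located minimum in the gas phase is 21.5 kcal/mol at B3LYP-D3(BJ)/def2-SVP, 21.4 kcal/mol at B3LYP/6-31G(d), 26.2 kcal/mol at M06-2X/6-31G(d), 26.6 kcal/mol at ωB97X-D/def2-TZVP and 25.2 kcal/mol at ωB97M-V/def2-TZVP.

I take each shift against the level of the geometries in turn. Going from B3LYP-D3(BJ)/def2-SVP to B3LYP/6-31G(d)//B3LYP-D3(BJ)/def2-SVP, in electronic energy in the gas phase, moves the barrier, counted from the reactant at its lowest located minimum, by 0.1 kcal/mol, which counts as about the same. Next, going from B3LYP-D3(BJ)/def2-SVP to M06-2X/6-31G(d)//B3LYP-D3(BJ)/def2-SVP, in electronic energy in the gas phase, raises the barrier, counted from the reactant at its lowest located minimum, by 4.7 kcal/mol. Then, going from B3LYP-D3(BJ)/def2-SVP to ωB97X-D/def2-TZVP//B3LYP-D3(BJ)/def2-SVP, in electronic energy in the gas phase, raises the barrier, counted from the reactant at its lowest located minimum, by 5.1 kcal/mol.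

The medium comes last. I begin with one solvent and one continuum model. Going from the gas phase to a conductor-like polarizable continuum model of toluene at B3LYP-D3(BJ)/def2-SVP, in electronic energy, lowers the barrier, counted from the reactant at its lowest located minimum, by 1.5 kcal/mol. Then I swap the model: going from the gas phase to the SMD (solvation model based on density) continuum model of toluene at B3LYP-D3(BJ)/def2-SVP, in electronic energy, lowers the barrier, counted from the reactant at its lowest located minimum, by 1.7 kcal/mol. Now I swap the solvent: going from the gas phase to a conductor-like polarizable continuum model of acetonitrile at B3LYP-D3(BJ)/def2-SVP, in electronic energy, lowers the barrier, counted from the reactant at its lowest located minimum, by 2.8 kcal/mol. And once more the model: going from the gas phase to the SMD (solvation model based on density) continuum model of acetonitrile at B3LYP-D3(BJ)/def2-SVP, in electronic energy, lowers the barrier, counted from the reactant at its lowest located minimum, by 3.5 kcal/mol.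

That leaves the end of the step. I get a reaction energy in electronic energy between the minima at the two ends of the path at B3LYP-D3(BJ)/def2-SVP in the gas phase that comes to 2.6 kcal/mol. I finish with a reaction energy in electronic energy between the minima at the two ends of the path at ωB97M-V/def2-TZVP//B3LYP-D3(BJ)/def2-SVP in the gas phase that comes to 1.3 kcal/mol.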